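A: In `C[C@H:6]1[CH:4]=[C:5](C2CCCC2)[CH2:2][S:7]1(=O)=O>>C/[CH:6]=[CH:4]\[C:5](C1CCCC1)=[CH2:2].O=[S:7]=O` two bonds have to break, C6-S7 and C2-S7, and both are ring bonds at S7.

B: And what has to be made?

A: No pair of separate atoms gets a new bond. C6-C4 rises to a double bond, C5-C2 rises to a double bond, and C4-C5 drops to a single bond.

B: Walk me round the ring as drawn.

A: It has five members: S7, C6, C4, C5 and C2. S7 carries two oxygens, each doubly bonded. C6 bears a methyl group and one hydrogen, and it is a stereocentre. C4 has one hydrogen, C5 bears the cyclopentyl group, and C2 is a methylene. The one double bond in the ring is C4-C5.

B: So S7 holds the two ends of a chain of four carbons?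

A: Yes, the chain C6, C4, C5, C2. Cutting C6-S7 and C2-S7 frees that chain with its substituents in place, and S7 leaves with both its oxygens as `O=S=O`. One molecule goes in, and two molecules come out.

B: What is left on the carbon side?

A: The diene `[CH2:2]=[C:5](/[CH:4]=[CH:6]\C)C1CCCC1`, with C6 and C2 at its two ends. C2 is a methylene end, and C4-C5 is then the single bond between the two double bonds.

B: Do any hydrogens change place?

A: None do. C2 keeps two, C4 keeps one and C6 keeps one, each on the carbon where it started.

B: Does the stereocentre survive?

A: C6 is a double-bond carbon in the product, so the stereocentre is gone. In its place the drawing has a defined double bond, with the methyl group and C5 standing cis across C6-C4.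

B: How high is the barrier to losing S7?

A: Each number in a solvent rests on single points at the gas-phase geometries, in electronic energy at B3LYP-D3(BJ)/def2-SVP, and is set against the gas phase; the barrier is counted from the minimum at the reactant end of the path; up to 0.5 kcal/mol counts as about the same. The calculation gives the step a barrier of 23.4 kcal/mol in the gas phase.

B: In the conductor-like model acetonitrile raises the barrier by 1.4 kcal/mol and toluene raises it by 0.9 kcal/mol.

A: In SMD acetonitrile raises the barrier by 1.2 kcal/mol and toluene raises it by 0.6 kcal/mol.

B: Which of the two continuum models is used, the conductor-like one or SMD, moves the barrier by no more than 0.5 kcal/mol for either solvent.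

A: Charges are IAO charges. The labelled atoms are the ring atoms C2, C4, C5, C6 and S7 as drawn: C6-S7 and C2-S7 break, C6-C4 and C5-C2 rise to double bonds, and C4-C5 drops to a single bond. At the transition state the labelled atoms bear 0.64 e less charge, signs aside, than at the reactant end of the path. Of every 100 steps computed alike whose labelled atoms bear over 0.10 e less charge, signs aside, at the transition state, acetonitrile in the conductor-like model lowers the barrier in 31, leaves it about the same in 38 and raises it in 31: this step is one of the 31 with the higher barrier; in SMD acetonitrile raises this step's barrier. With the geometries unchanged, a better level, ωB97M-V/def2-TZVP, gives this step a gas-phase barrier of 38.9 kcal/mol.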